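`[CH3:6][OH:4].C/[N:3]=[CH:5]/c1cccc(OC(F)(F)F)c1`

In the alcohol, C6 carries O4, O4 carries H4, and H6 is one of the hydrogens on C6. In the imine, N3 bears a methyl group and is double-bonded to C5, while C5 bears one hydrogen and a benzene ring; that ring holds a trifluoromethoxy group in the meta position. The reaction as drawn is `[CH3:6][OH:4].C/[N:3]=[CH:5]/c1cccc(OC(F)(F)F)c1>>[CH2:6]=[O:4].C[NH:3][CH2:5]c1cccc(OC(F)(F)F)c1`. The step drawn here, read from left to right, is an uncatalysed transfer of two hydrogens from an alcohol to an imine. Reading the two sides against each other, H6 passes from C6 to C5 and H4 passes from O4 to N3. Two bonds form, H6-C5 and H4-N3, and two break, H6-C6 and O4-H4. In the same step, C6-O4 rises to a double bond and C5-N3 drops to a single bond. The alcohol ends as `C=O` and the imine as `CNCc1cccc(OC(F)(F)F)c1`.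

The saddle point and the minima on both sides were optimised at B3LYP-D3(BJ)/def2-SVP in the gas phase; every other level named below is a single point on those geometries. Two questions are open. How high is the barrier of this saddle point at the level of the optimisation, and what is the reaction energy there? And how far do those numbers differ at each of the other levels? Energies are given in electronic energy at B3LYP-D3(BJ)/def2-SVP in the gas phase, unless something else is named, and a barrier is counted from the separated molecules. For the saddle point just described, the calculation finds a 21.4 kcal/mol barrier in electronic energy above the separated molecules at B3LYP-D3(BJ)/def2-SVP in the gas phase. The step as drawn carries a 2.7 kcal/mol reaction energy in electronic energy between the separate, relaxed molecules of the two sides at B3LYP-D3(BJ)/def2-SVP in the gas phase.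

Two of the other levels share the basis set of the optimisation, and they come next. The first of them assigns the saddle point a 27.7 kcal/mol barrier in electronic energy above the separated molecules at B3LYP/def2-SVP//B3LYP-D3(BJ)/def2-SVP in the gas phase. On the same structures, the step as drawn carries a 3.6 kcal/mol reaction energy in electronic energy between the separate, relaxed molecules of the two sides at B3LYP/def2-SVP//B3LYP-D3(BJ)/def2-SVP in the gas phase. In electronic energy in the gas phase, the change from B3LYP-D3(BJ)/def2-SVP to B3LYP/def2-SVP//B3LYP-D3(BJ)/def2-SVP raises the barrier, counted from the separated molecules, by 6.3 kcal/mol. The second of them gives the saddle point a 20.3 kcal/mol barrier in electronic energy above the separated molecules at PBE0-D3(BJ)/def2-SVP//B3LYP-D3(BJ)/def2-SVP in the gas phase. The step as drawn then comes with a 2.3 kcal/mol reaction energy in electronic energy between the separate, relaxed molecules of the two sides at PBE0-D3(BJ)/def2-SVP//B3LYP-D3(BJ)/def2-SVP in the gas phase. In electronic energy in the gas phase, the change from B3LYP-D3(BJ)/def2-SVP to PBE0-D3(BJ)/def2-SVP//B3LYP-D3(BJ)/def2-SVP lowers the barrier, counted from the separated molecules, by 1.1 kcal/mol.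

The remaining two levels use another basis set, and each has a functional of its own. What do they assign to this saddle point? One of them places it at a 32.2 kcal/mol barrier in electronic energy above the separated molecules at M06-2X/def2-TZVP//B3LYP-D3(BJ)/def2-SVP in the gas phase. The step as drawn is assigned a 4.6 kcal/mol reaction energy in electronic energy between the separate, relaxed molecules of the two sides at M06-2X/def2-TZVP//B3LYP-D3(BJ)/def2-SVP in the gas phase. In electronic energy in the gas phase, the change from B3LYP-D3(BJ)/def2-SVP to M06-2X/def2-TZVP//B3LYP-D3(BJ)/def2-SVP raises the barrier, counted from the separated molecules, by 10.8 kcal/mol. The other places the saddle point at a 30.2 kcal/mol barrier in electronic energy above the separated molecules at ωB97X-D/def2-TZVP//B3LYP-D3(BJ)/def2-SVP in the gas phase. For the step as drawn, the calculation arrives at a 2.7 kcal/mol reaction energy in electronic energy between the separate, relaxed molecules of the two sides at ωB97X-D/def2-TZVP//B3LYP-D3(BJ)/def2-SVP in the gas phase. In electronic energy in the gas phase, the change from B3LYP-D3(BJ)/def2-SVP to ωB97X-D/def2-TZVP//B3LYP-D3(BJ)/def2-SVP raises the barrier, counted from the separated molecules, by 8.7 kcal/mol.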